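`CS[C:4](=[S:3])[O:8][CH2:7][CH2:2]c1ccc(Br)cc1`

We have to make H2-S3 and to break H2-C2 and C7-O8 in `CS[C:4](=[S:3])[O:8][CH2:7][CH2:2]c1ccc(Br)cc1>>CS[C:4]([SH:3])=[O:8].Brc1ccc([CH:2]=[CH2:7])cc1`. The step drawn here, read from left to right, is a Chugaev elimination. Let us read the drawing atom by atom. S3 is the sulfur doubly bonded to C4, and O8 links C4 to C7. C7 is joined to C2, and C2 carries H2 and the bromophenyl ring. The atoms S3, C4, O8, C7, C2 and H2 make up the path of the change, and at the transition state the reacting atoms form a ring of six atoms. On the product side, C2-C7 rises to a double bond, O8-C4 rises to a double bond, and C4-S3 drops to a single bond.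

Now the questions for the board. How high does the saddle point stand? Which kind of energy do we mean when we say the barrier? And from which point on the path do we count? We need a convention before any number goes up. Energies are given in electronic energy at ωB97M-V/def2-TZVP//B3LYP-D3(BJ)/def2-SVP in the gas phase and a barrier is counted from the reactant at its lowest located minimum, unless something else is named.

We begin the board with a barrier that comes to 43.6 kcal/mol above the reactant at its lowest located minimum, in electronic energy at ωB97M-V/def2-TZVP//B3LYP-D3(BJ)/def2-SVP in the gas phase. Now we walk along the kinds of energy, one column at a time. Beside it we write a barrier that comes to 38.7 kcal/mol above the reactant at its lowest located minimum, in electronic energy with zero-point energy at ωB97M-V/def2-TZVP//B3LYP-D3(BJ)/def2-SVP in the gas phase. The enthalpy column holds a barrier that comes to 38.7 kcal/mol above the reactant at its lowest located minimum, in enthalpy at ωB97M-V/def2-TZVP//B3LYP-D3(BJ)/def2-SVP in the gas phase. The free energy of activation is the difference in free energy between the transition state and the starting minimum, the quantity that goes into the rate constant. For the harmonic treatment the calculation gives a barrier that comes to 38.7 kcal/mol above the reactant at its lowest located minimum, in free energy (harmonic, 1 atm) at ωB97M-V/def2-TZVP//B3LYP-D3(BJ)/def2-SVP in the gas phase. The low modes come next, and for them we write a barrier that comes to 38.7 kcal/mol above the reactant at its lowest located minimum, in free energy (low modes after Grimme, 1 atm) at ωB97M-V/def2-TZVP//B3LYP-D3(BJ)/def2-SVP in the gas phase. The standard state fills the final column, where a barrier that comes to 38.7 kcal/mol above the reactant at its lowest located minimum, in free energy (harmonic, 1 M) at ωB97M-V/def2-TZVP//B3LYP-D3(BJ)/def2-SVP in the gas phase stands beside a barrier that comes to 38.7 kcal/mol above the reactant at its lowest located minimum, in free energy (low modes after Grimme, 1 M) at ωB97M-V/def2-TZVP//B3LYP-D3(BJ)/def2-SVP in the gas phase.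

Where does the count begin? So far it begins at the zero that our convention names. The minimum at the reactant end of the path is a starting point of its own, and from there the calculation gives a barrier that comes to 43.6 kcal/mol above the minimum at the reactant end of the path, in electronic energy at ωB97M-V/def2-TZVP//B3LYP-D3(BJ)/def2-SVP in the gas phase.

Where does the step lead? Two molecules leave the saddle point, `CSC(=O)S` and `C=Cc1ccc(Br)cc1`. The step has a reaction energy that comes to 3.1 kcal/mol between the minima at the two ends of the path, in electronic energy at B3LYP-D3(BJ)/def2-SVP in the gas phase. It has a reaction energy that comes to 4.9 kcal/mol between the minima at the two ends of the path, in electronic energy at ωB97M-V/def2-TZVP//B3LYP-D3(BJ)/def2-SVP in the gas phase.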